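Which groups sit on the atoms that react here, and what does the product look like? Start from the reaction as drawn: `[CH:8]#[N+:7][NH-:4].CNC(=O)[CH:3]=[CH2:9]>>CNC(=O)[C@@H:3]1[NH:4][N:7]=[CH:8][CH2:9]1`. The step drawn here, read from left to right, is a 1,3-dipolar cycloaddition of a nitrile imine to an alkene. In `[CH:8]#[N+:7][NH-:4]` the chain runs C8, N7, N4: C8 carries one hydrogen and is triple-bonded to N7, which bears a formal positive charge, and N4 carries one hydrogen and a formal negative charge. In `[CH2:9]=[CH:3]C(=O)NC` the double bond joins C3 to C9: C9 is a methylene end, and C3 carries one hydrogen and the carbonyl carbon of an amide group, whose nitrogen bears a methyl group. The product `CNC(=O)[C@H:3]1[CH2:9][CH:8]=[N:7][NH:4]1` is a neutral ring of five atoms: C3, N4, N7, C8 and C9. Two bonds are new, C8-C9 and N4-C3. C9-C3 drops to a single bond, and C8-N7 is drawn double on the product side. C3 is now a stereocentre, with the amide group as its substituent outside the ring.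

The comparison is of electronic energies in the gas phase; reaction energies are differences between the separate, relaxed molecules of the two sides; the geometries come from B3LYP-D3(BJ)/def2-SVP and stay the same at both levels. For this step the calculation gives a reaction energy of -67.2 kcal/mol at M06-2X/def2-TZVP and of -70.3 kcal/mol at ωB97M-V/def2-TZVP; that is a shift of -3.1 kcal/mol. Within the class, over 323 counted steps, the median shift is -3.4 kcal/mol, with eight of ten between -4.1 kcal/mol and -2.9 kcal/mol; among those counted, this step lies inside that span. For a further step of this class, the class's rule gives its reaction energy at ωB97M-V/def2-TZVP as the one at M06-2X/def2-TZVP less 3.4 kcal/mol, give or take 0.7 kcal/mol, that span's farthest reach from its median; that margin is on the change of level alone. This step by the rule: -67.2 kcal/mol less 3.4 kcal/mol comes to -70.6 kcal/mol; at ωB97M-V/def2-TZVP the calculation gives -70.3 kcal/mol, 0.3 kcal/mol away, inside the margin.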